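In `CSc1ccc([N:6]=[N+:8]=[N-:1])cc1.N#C[C:4](C#N)=[CH2:3]>>CSc1ccc([N:6]2[N:8]=[N:1][C:4](C#N)(C#N)[CH2:3]2)cc1`, N6 carries the aryl ring, with a methylthio group at the para position, and N1 is the bare end of the azide chain. On the alkene, C4 carries both cyano groups and C3 is a plain methylene end. The new bonds are N6-C3 and N1-C4, and C3-C4 and N6-N8 each drop to a single bond. The drawn product has a five-membered ring holding three nitrogens and two carbons. The step drawn here, read from left to right, is a 1,3-dipolar cycloaddition of an azide to an alkene.

How easy should this be, going by the drawing alone? The forecaster reasoned that the methylthio group pushed electron density onto the azide nitrogens. It reasoned that the two cyano groups lowered the empty orbital of the alkene. The forecaster concluded that such a matched pair should react more easily than an unactivated alkene would. For the energy of the whole step, the forecaster argued that two pi bonds would become two sigma bonds and a ring, so the step should run strongly downhill.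

A chemist planning this wants a figure for the climb. The level is ωB97M-V/def2-TZVP//B3LYP-D3(BJ)/def2-SVP in the gas phase and the energies are given in electronic energy, unless something else is named; a barrier is counted from the separated molecules. For this saddle point, the calculation gives a barrier of 14.5 kcal/mol in electronic energy above the separated molecules at ωB97M-V/def2-TZVP//B3LYP-D3(BJ)/def2-SVP in the gas phase. The blind forecast of 12.0 kcal/mol for the barrier in electronic energy above the separated molecules at ωB97M-V/def2-TZVP//B3LYP-D3(BJ)/def2-SVP in the gas phase was 2.5 kcal/mol too low.

The next thing to vary is the method itself. Keeping the structures of the saddle point and of the minima on both sides as B3LYP-D3(BJ)/def2-SVP gave them, the barrier in electronic energy above the separated molecules in the gas phase is 9.8 kcal/mol at B3LYP-D3(BJ)/def2-SVP, 16.5 kcal/mol at M06-2X/def2-TZVP, 11.6 kcal/mol at PBE0-D3(BJ)/def2-TZVP and 14.5 kcal/mol at ωB97M-V/def2-TZVP. Taking the method that made the geometries as the reference, going from B3LYP-D3(BJ)/def2-SVP to M06-2X/def2-TZVP//B3LYP-D3(BJ)/def2-SVP, in electronic energy in the gas phase, raises the barrier, counted from the separated molecules, by 6.7 kcal/mol. In the same comparison, going from B3LYP-D3(BJ)/def2-SVP to PBE0-D3(BJ)/def2-TZVP//B3LYP-D3(BJ)/def2-SVP, in electronic energy in the gas phase, raises the barrier, counted from the separated molecules, by 1.8 kcal/mol.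

Solvent comes last, with two continuum models for each of two solvents. Going from the gas phase to a conductor-like polarizable continuum model of acetonitrile at B3LYP-D3(BJ)/def2-SVP, in electronic energy, lowers the barrier, counted from the separated molecules, by 1.6 kcal/mol, and going from the gas phase to the SMD (solvation model based on density) continuum model of acetonitrile at B3LYP-D3(BJ)/def2-SVP, in electronic energy, lowers the barrier, counted from the separated molecules, by 2.7 kcal/mol. With the other solvent, going from the gas phase to a conductor-like polarizable continuum model of toluene at B3LYP-D3(BJ)/def2-SVP, in electronic energy, moves the barrier, counted from the separated molecules, by 0.8 kcal/mol, which counts as about the same, and going from the gas phase to the SMD (solvation model based on density) continuum model of toluene at B3LYP-D3(BJ)/def2-SVP, in electronic energy, lowers the barrier, counted from the separated molecules, by 1.6 kcal/mol.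

That leaves the question of where the step leads. The step ends with a -15.2 kcal/mol reaction energy in electronic energy between the minima at the two ends of the path at ωB97M-V/def2-TZVP//B3LYP-D3(BJ)/def2-SVP in the gas phase. The calculation also holds a -9.7 kcal/mol reaction energy in electronic energy between the minima at the two ends of the path at B3LYP-D3(BJ)/def2-SVP in the gas phase. Beside these stands a -20.7 kcal/mol reaction energy in electronic energy between the separate, relaxed molecules of the two sides at ωB97M-V/def2-TZVP//B3LYP-D3(BJ)/def2-SVP in the gas phase. The blind forecast of -36.0 kcal/mol for the reaction energy in electronic energy between the separate, relaxed molecules of the two sides at ωB97M-V/def2-TZVP//B3LYP-D3(BJ)/def2-SVP in the gas phase was 15.3 kcal/mol too low.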